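All four paths start from the same two molecules: the dipole `C/[N+:3]([CH2-:9])=[CH:8]\c1ccc(F)cc1` and the alkene `C[CH:6]=[CH2:7]`. C8 of the dipole carries the fluorophenyl ring, C9 is its methylene end, and N3, with its methyl group, stands between them. On the alkene, C6 carries the methyl group and C7 is the methylene end. Two bonds form on every path, and the product is a five-membered ring containing N3.

The paths differ first in which atoms join. One way is drawn here: `C/[N+:3]([CH2-:9])=[CH:8]\c1ccc(F)cc1.C[CH:6]=[CH2:7]>>C[N:3]1[CH2:9][C@H:6](C)[CH2:7][C@@H:8]1c1ccc(F)cc1`. C8-C7 and C9-C6 form, and the substituted carbons C8 and C6 stay apart in the ring, with C7 between them. The other way is `C/[N+:3]([CH2-:9])=[CH:8]\c1ccc(F)cc1.C[CH:6]=[CH2:7]>>C[N:3]1[CH2:9][CH2:7][C@H:6](C)[C@H:8]1c1ccc(F)cc1`. Here C8-C6 and C9-C7 form, and the substituted carbons end up bonded to each other. On every path C7-C6 drops to a single bond, and so does C8-N3.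

Each way of joining then comes under two names, endo and exo, and these give different products. With the substituted carbons apart, the endo path leads to `C[C@@H]1C[C@H](c2ccc(F)cc2)N(C)C1` and the exo path to `C[C@@H]1C[C@@H](c2ccc(F)cc2)N(C)C1`. With them bonded, the exo path leads to `C[C@H]1CCN(C)[C@@H]1c1ccc(F)cc1` and the endo path to `C[C@@H]1CCN(C)[C@@H]1c1ccc(F)cc1`.

How far have the new bonds come at each transition state? For this measure, charges are IAO charges and bond orders are Wiberg bond orders in the IAO basis, at B3LYP-D3(BJ)/def2-SVP. On the first path, C8-C7 has covered 23% of the way to its product bond order at the transition state of the endo substituted carbons apart path, and C9-C6 has covered 26% of the way to its product bond order. Turning to the exo partner, C8-C7 has covered 21% of the way to its product bond order at the transition state of the exo substituted carbons apart path, and C9-C6 has covered 24% of the way to its product bond order. With the substituted carbons bonded, C8-C6 has covered 20% of the way to its product bond order at the transition state of the exo substituted carbons bonded path, and C9-C7 has covered 25% of the way to its product bond order. For the remaining path, C8-C6 has covered 21% of the way to its product bond order at the transition state of the endo substituted carbons bonded path, and C9-C7 has covered 27% of the way to its product bond order.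

How high is each barrier? Throughout, the level is ωB97M-V/def2-TZVP//B3LYP-D3(BJ)/def2-SVP in the gas phase, the energies are given in electronic energy and a barrier is counted from the separated molecules, unless something else is named. The calculation gives a barrier of 0.3 kcal/mol in electronic energy above the separated molecules at ωB97M-V/def2-TZVP//B3LYP-D3(BJ)/def2-SVP in the gas phase on the endo substituted carbons apart path. Next comes a barrier of -0.4 kcal/mol in electronic energy above the separated molecules at ωB97M-V/def2-TZVP//B3LYP-D3(BJ)/def2-SVP in the gas phase on the exo substituted carbons apart path. The third path has a barrier of -1.1 kcal/mol in electronic energy above the separated molecules at ωB97M-V/def2-TZVP//B3LYP-D3(BJ)/def2-SVP in the gas phase on the exo substituted carbons bonded path. The fourth shows a barrier of 0.2 kcal/mol in electronic energy above the separated molecules at ωB97M-V/def2-TZVP//B3LYP-D3(BJ)/def2-SVP in the gas phase on the endo substituted carbons bonded path.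

Can the two exo paths be told apart? Computed side by side, the barrier in electronic energy above the separated molecules at ωB97M-V/def2-TZVP//B3LYP-D3(BJ)/def2-SVP in the gas phase of the exo substituted carbons bonded path and that of the exo substituted carbons apart path lie 0.7 kcal/mol apart, which counts as about the same. For this pair, the exo substituted carbons bonded path and the exo substituted carbons apart path lie too close to name a winner.

What of the endo paths? The barrier in electronic energy above the separated molecules at ωB97M-V/def2-TZVP//B3LYP-D3(BJ)/def2-SVP in the gas phase on the exo substituted carbons bonded path, -1.1 kcal/mol, is lower than that on the endo substituted carbons bonded path, 0.2 kcal/mol. In the same way, the barrier in electronic energy above the separated molecules at ωB97M-V/def2-TZVP//B3LYP-D3(BJ)/def2-SVP in the gas phase on the exo substituted carbons bonded path, -1.1 kcal/mol, is lower than that on the endo substituted carbons apart path, 0.3 kcal/mol. Across the fork, the barrier in electronic energy above the separated molecules at ωB97M-V/def2-TZVP//B3LYP-D3(BJ)/def2-SVP in the gas phase on the exo substituted carbons apart path, -0.4 kcal/mol, and that on the endo substituted carbons bonded path, 0.2 kcal/mol, are about the same. Over all four paths the calculation finds a range of 1.4 kcal/mol between the lowest and the highest value of the barrier in electronic energy above the separated molecules at ωB97M-V/def2-TZVP//B3LYP-D3(BJ)/def2-SVP in the gas phase in the series.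

Which new bond has come further within a path? C9-C6 and C8-C7 are about equally far along at the transition state of the endo substituted carbons apart path. Likewise, C9-C6 and C8-C7 are about equally far along at the transition state of the exo substituted carbons apart path. And at the transition state of the exo substituted carbons bonded path, C9-C7 and C8-C6 are about equally far along.

Where on the way to the product do these saddle points stand? In the calculation, the transition state is early in all four paths.

How is charge shared between the alkene carbons in the two exo paths? On the apart path they carry -0.32 e on C7 at the transition state of the exo substituted carbons apart path and -0.14 e on C6. On the bonded path they carry -0.32 e on C7 at the transition state of the exo substituted carbons bonded path and -0.15 e on C6.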